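Let us put the starting triene on the board: `F/[CH:8]=[C:5](c1ccccc1)/[CH:4]=[CH:3]\[CH:2]=[CH:6]/[CH3:7]`. Reading along the chain, C7 is a methyl carbon joined to C6, and H7 is one of its three hydrogens. At the opposite end C8 carries the fluorine and one hydrogen and is double-bonded to C5. The phenyl group sits on C5, right next to C4. Between them lie C6, C2, C3 and C4, drawn as two double bonds, C6 with C2 and C3 with C4. So three double bonds run from C6 to C8, and the methyl group hangs on one end of that chain.

Both routes take H7 off C7. Where can it land? One branch of the fork is the one-five hydrogen shift to ZZ-triene, drawn as `F/C=C(c1ccccc1)/[CH:4]=[CH:3]\[CH:2]=[CH:6]/[CH3:7]>>F/C=C(\c1ccccc1)[CH2:4]/[CH:3]=[CH:2]\[CH:6]=[CH2:7]`. Here H7-C7 breaks and H7-C4 forms. C7-C6 and C2-C3 rise to double bonds, while C6-C2 and C3-C4 drop to single bonds. C4 ends up saturated, sitting between the phenyl-bearing C5 and the new diene, and the double bond from C5 to C8 stays as drawn.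

The other branch is the one-seven hydrogen shift to ZZ-triene, drawn as `F/[CH:8]=[C:5](c1ccccc1)/[CH:4]=[CH:3]\[CH:2]=[CH:6]/[CH3:7]>>F[CH2:8]/[C:5](c1ccccc1)=[CH:4]\[CH:3]=[CH:2]/[CH:6]=[CH2:7]`. H7-C7 breaks here too, and H7-C8 forms. C7-C6, C2-C3 and C4-C5 rise to double bonds, while C6-C2, C3-C4 and C5-C8 drop to single bonds. C8 ends up as a saturated carbon carrying the fluorine, and the three double bonds now run from C7 to C5, with the phenyl group still on C5. So the two paths share the bond that breaks and part over the bond that forms, on C4 or on C8.

The forecaster thought that the one-five shift would be demanding, with a compact cycle and a partial loss of pi bonding. The forecaster reasoned that saturating C4 would break the conjugation between the phenyl-bearing alkene and the remaining diene, and it thought that the transition state would already feel part of that loss. The forecaster pictured the one-seven path as looser, since a helical twist of the triene would let H7 reach C8. It reasoned that the product of that path would keep an uninterrupted conjugated triene carrying the phenyl group, with the fluorine on a saturated carbon that would tolerate it well. It thought that C5 would stay inside the conjugated path, and that the phenyl group there would stabilise the one-seven transition state. The forecaster expected that the one-seven shift would have the lower barrier and guessed a figure for the gap.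

From here on, unless something else is named, an energy here is an electronic energy at ωB97M-V/def2-TZVP on geometries from B3LYP-D3(BJ)/def2-SVP in the gas phase, and a barrier is counted from the reactant at its lowest located minimum. As to the order of the two paths, the blind forecast that the one-seven hydrogen shift to ZZ-triene path would have the lower barrier holds: the barrier in electronic energy above the reactant at its lowest located minimum at ωB97M-V/def2-TZVP//B3LYP-D3(BJ)/def2-SVP in the gas phase on the one-seven hydrogen shift to ZZ-triene path, 29.4 kcal/mol, is lower than that on the one-five hydrogen shift to ZZ-triene path, 40.6 kcal/mol. The blind forecast of 8.0 kcal/mol for the gap by which the one-seven hydrogen shift to ZZ-triene path would lie below the other, both barriers taken in electronic energy above the reactant at its lowest located minimum at ωB97M-V/def2-TZVP//B3LYP-D3(BJ)/def2-SVP in the gas phase, came out 3.2 kcal/mol too small. In the calculation, the barrier in electronic energy above the reactant at its lowest located minimum at ωB97M-V/def2-TZVP//B3LYP-D3(BJ)/def2-SVP in the gas phase of the one-seven hydrogen shift to ZZ-triene path lies 11.2 kcal/mol below that of the one-five hydrogen shift to ZZ-triene path. The one-seven hydrogen shift to ZZ-triene path is favoured over the one-five hydrogen shift to ZZ-triene path, of the paths computed. On a second look at the two barriers, the barrier in electronic energy above the reactant at its lowest located minimum at B3LYP-D3(BJ)/def2-SVP in the gas phase on the one-seven hydrogen shift to ZZ-triene path, 22.9 kcal/mol, is lower than that on the one-five hydrogen shift to ZZ-triene path, 38.3 kcal/mol. Setting each product against the reactant, the reaction energy in electronic energy between the separate, relaxed molecules of the two sides at ωB97M-V/def2-TZVP//B3LYP-D3(BJ)/def2-SVP in the gas phase on the one-seven hydrogen shift to ZZ-triene path, 0.2 kcal/mol, is lower than that on the one-five hydrogen shift to ZZ-triene path, 2.6 kcal/mol.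

Now we walk each path to its saddle point and look at the hydrogen in flight. To judge progress along the changing bonds, the bond orders are of Wiberg's kind, in the IAO basis, at B3LYP-D3(BJ)/def2-SVP. The optimised structure shows H7-C4 at 1.45 Å and H7-C7 at 1.43 Å at the transition state of the one-five hydrogen shift to ZZ-triene path. H7-C7 and H7-C4 are about equally far along at the transition state of the one-five hydrogen shift to ZZ-triene path. The other saddle point has H7-C8 at 1.36 Å and H7-C7 at 1.37 Å at the transition state of the one-seven hydrogen shift to ZZ-triene path. H7-C7 and H7-C8 are about equally far along at the transition state of the one-seven hydrogen shift to ZZ-triene path.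

Do the two saddle points sit at different places along their paths? The transition state is central in both paths. Side by side, the two paths are about the same in the mean share of their change in bond order that the two forming and breaking bonds have made and the synchronicity, all at the transition state. One length belongs to both paths, the bond that breaks on each: H7-C7 at the transition state of the one-five hydrogen shift to ZZ-triene path, 1.43 Å, is longer than that bond at the transition state of the one-seven hydrogen shift to ZZ-triene path, 1.37 Å. How does the barrier go with the H7-C7 distance at the transition state?

In this pair the lower barrier in electronic energy above the reactant at its lowest located minimum at ωB97M-V/def2-TZVP//B3LYP-D3(BJ)/def2-SVP in the gas phase goes with the shorter H7-C7 distance at the transition state.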